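Question: for the chain of two computed steps that begins with `[CH2:1]=[CH:5][O:2][C@:9](C)(N)[OH:3]`, which bonds change in each step, what does each saddle point look like, and how high does the energy profile lie?

In step 1 C5-O3 forms and C5-O2 and C9-O3 break. What that leaves behind can be read off the drawings. The starting molecule, with labels `C[C@@:9](N)([OH:3])[O:2][CH:5]=[CH2:1]`, is built around C9, a carbon with four different substituents: a methyl group, an amino group, the hydroxyl oxygen O3 and the ether oxygen O2. O2 is bonded on its other side to C5, and C5 is doubly bonded to the methylene carbon C1. In words, O2 is the bridge between C9 and a vinyl group. The atoms of the changing bonds are neighbours around a small loop: O3 and O2 both sit on C9, O2 sits on C5, and the new bond closes the gap between C5 and O3. At the saddle point the reacting atoms C5, O2, C9 and O3 form a ring of four atoms. The one ring bond that is kept, C9-O2, rises to a double bond between the drawn sides.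

A word on the measures used from here on: charges are IAO charges and bond orders are Wiberg bond orders in the IAO basis, at B3LYP-D3(BJ)/def2-SVP on the data set's geometries. How far has each ring bond come at this saddle point? The optimised geometry has C5-O3 at 1.72 Å and C5-O2 at 1.79 Å and C9-O3 at 1.64 Å at the saddle point of step 1. In bond orders it shows C5-O3 with a bond order of 0.56, C5-O2 with a bond order of 0.49 and C9-O3 with a bond order of 0.61. The remaining ring bond appears as C9-O2 with a bond order of 1.16. On the two carbons the calculation places a charge of 0.50 e on C9 and a charge of 0.14 e on C5. The two oxygens carry a charge of -0.53 e on O2 and a charge of -0.43 e on O3.

The product side of this step holds two molecules, `CC(N)=O` and `C=CO`, with labels `C[C:9](N)=[O:2]` and `[OH:3][CH:5]=[CH2:1]`. In the amide, C9 keeps its methyl and amino groups and is doubly bonded to O2, so it has three neighbours where the reactant gave it four. In the enol, the hydroxyl group of O3 sits on C5, the place that O2 held in the reactant, and the double bond between C5 and C1 is drawn in both pictures. The vinyl group has exchanged one oxygen for the other, and the two fragments share no bond.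

An atom keeps its label through the whole chain. Among like atoms of a molecule, which one carries a label on is our convention, no finding.

In step 2 C9-C5 and O2-C1 form. The reactant side is the pair just described. Each of the two molecules brings one double bond, and the reacting atoms are the ends of these double bonds. In the amide they are C9 and O2, the carbonyl group. In the enol they are C5 and C1. The carbonyl carbon pairs with the carbon that bears the hydroxyl group, and the carbonyl oxygen pairs with the methylene carbon. At the saddle point the reacting atoms form a ring of four atoms. Between the drawn sides C5-C1 drops to a single bond, and C9-O2 drops to a single bond.

What lengths and bond orders do the two new bonds have at this saddle point? Its computed geometry has C9-C5 at 2.09 Å and O2-C1 at 1.92 Å at the saddle point of step 2. As bond orders these are C9-C5 with a bond order of 0.36 and O2-C1 with a bond order of 0.41. The other two ring bonds appear as C5-C1 with a bond order of 1.28 and C9-O2 with a bond order of 1.15. The atoms of the carbonyl group carry a charge of 0.44 e on C9 and a charge of -0.59 e on O2. The two enol carbons carry a charge of -0.11 e on C5 and a charge of -0.10 e on C1.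

The product is one molecule, `C[C@]1(N)OC[C@@H]1O`, with a four-membered ring of one oxygen and three carbons. With labels it is `C[C@:9]1(N)[O:2][CH2:1][C@@H:5]1[OH:3]`. C9 bears the methyl and amino groups. C5 bears a hydroxyl group and one hydrogen. C1 is a methylene group in the ring, next to the ring oxygen. Two of the ring carbons are drawn as stereocentres.

From the first structure to the last, by the labels: C5-O3, C9-C5 and O2-C1 are there at the end and were not at the start; C5-O2 and C9-O3 were there at the start and are not at the end.

What does each step cost, and where does the top of this chain lie? The energies come next, and their conventions and the whole profile make up the opening group.

A barrier counts from the side before its step, each molecule optimised on its own, and stands, like every energy here, at B3LYP-D3/TZVP in the gas phase; all are electronic energies, without zero-point or thermal corrections. The energies are the RGD1 data set's own, at B3LYP-D3/TZVP; the set tied each saddle point to its reaction by a trained classifier and reports no path followed from any of them at a DFT level; bond orders and charges are ours, at B3LYP-D3(BJ)/def2-SVP on its geometries. The data set computed each step by itself, as a separate entry. Laying them end to end is our doing: one entry's product side is the next entry's reactant side, and its energies in the two entries agree within 0.05 kcal/mol. Nothing in the numbers says that a molecule would take this road. The profile in kcal/mol, heights counted from the starting molecule: step 1, a barrier of 64.4 to a saddle point at 64.4, products at -7.0; step 2, a barrier of 70.4 to a saddle point at 63.4, product at 8.1.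

The closing group reads the barriers and the heights out of that profile. The largest barrier, 70.4 kcal/mol, is step 2's, and no rise to a later saddle point is larger: judged by electronic energy, step 2 is the slowest step of this chain. The slowest step of this chain is not its highest point: step 2 has the largest barrier, and the highest point is the saddle point of step 1. On the height of the second saddle point: step 2's barrier, 70.4 kcal/mol, is counted from the products of step 1, which lie 7.0 kcal/mol below the starting molecule: so the saddle point of step 2 lies 63.4 kcal/mol above the starting molecule. On the final side: this chain ends 8.1 kcal/mol above the starting molecule. On the rise: the largest rise of this chain, 70.4 kcal/mol, runs from the products of step 1 to the saddle point of step 2. On the top of the profile: no point of this chain lies higher than the saddle point of step 1, 64.4 kcal/mol above the starting molecule.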